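Start with the bonds: which ones have to be made and broken on the way through `C[C:2]1(C)[CH:6]=[CH:8][CH:7]=[C:3](c2ccccc2F)[S:5]1>>C[C:2](C)=[CH:6]/[CH:8]=[CH:7]\[C:3](c1ccccc1F)=[S:5]`? The step drawn here, read from left to right, is a six-electron ring opening of a 2H-thiopyran, in which the bond from sulfur to the saturated ring carbon breaks, to an open-chain thiocarbonyl compound with a cis middle double bond. Now take the answer bond by bond. S5-C2 breaks, and that is the one bond drawn as lost. Does any bond form between atoms that were apart? No: every other pair that changes is a pair of ring neighbours already, and what you have to track along the chain is single and double bonds. How is the ring of the reactant built? It has six atoms, S5, C2, C6, C8, C7 and C3 in that sequence, with double bonds at C6-C8 and C7-C3. What sits at the reacting atoms? C2 is a saturated carbon bearing two methyl groups, and it is bonded to S5 and C6. C3 bears a phenyl ring with fluorine at an ortho position, and it is bonded to S5 and C7. S5 carries nothing beyond its two ring bonds. C6, C8 and C7 each carry one hydrogen. What is new in the product? S5-C3 rises to a double bond: C3 is now a thiocarbonyl carbon, and S5 is a terminal sulfur with no other bond. C2-C6 rises to a double bond: C2 is now an alkene carbon with its two methyl groups. C8-C7 rises to a double bond. C6-C8 drops to a single bond, and C7-C3 drops to a single bond. B3LYP-D3(BJ)/def2-SVP for energies, geometries and harmonic frequencies alike, an ideal gas at 298.15 K and 1 atm; in this class one molecule passes through the saddle point, and barriers count from the reactant at its lowest located minimum. From electronic to Gibbs free energy a barrier adds three changes: zero-point energy, thermal enthalpy, and entropy times minus the temperature. -1.7 kcal/mol: that is the correction of this step, whose barrier is 24.8 kcal/mol in electronic energy and 23.1 kcal/mol in free energy. -0.4 kcal/mol is the entropy term by itself: translation and nearly all rotation of the single molecule carry through to the saddle point unchanged. 53 steps of the class are counted: their median correction is -1.6 kcal/mol, and four of five run from -2.2 kcal/mol to -1.4 kcal/mol; this step's correction lies inside that range. To estimate a further step of this class, take 1.6 kcal/mol off its electronic barrier and expect to be within 0.6 kcal/mol, as for at least four in five counted steps. Here: 24.8 kcal/mol less 1.6 kcal/mol leaves 23.2 kcal/mol, against 23.1 kcal/mol computed: 0.1 kcal/mol apart, inside the margin. B3LYP-D3(BJ)/def2-SVP puts this step's electronic barrier too low: on the same geometries ωB97M-V/def2-TZVP gives 32.3 kcal/mol.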